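Let's put the step on the board and read it before we touch any energy: `[cH:4]1[cH:6][n:10][n:2][cH:11][n:7]1.COC(=O)O[CH:8]=[CH2:3]>>COC(=O)O[C@@H:8]1[C@H:6]2[CH:4]=[N:7][C@H:11]([N:2]=[N:10]2)[CH2:3]1`. On the left stands a six-membered ring of three carbons and three nitrogens, and each of its carbons, C4, C6 and C11, carries one hydrogen and nothing else. C6 has C4 and N10 as ring neighbours; C11 has N2 and N7. On the alkene, C8 bears the methyl carbonate group through an oxygen atom, and C3 is a methylene end.

Two bonds form, C6-C8 and C11-C3. C8-C3 drops to a single bond, and N10-N2 and C4-N7 each rise to a double bond. C6-N10, N2-C11, C4-C6 and C11-N7 each drop to a single bond. In the product, C6 and C11 are joined through C4 and N7, through N10 and N2, and through C8 and C3. As drawn, from left to right, this step is a Diels-Alder reaction of an azine with an alkene.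

We have two questions on the board. How high is the saddle point between these two sides? And how much does that number differ from level to level on the same structures? The saddle point and the minima on both sides are optimised at B3LYP-D3(BJ)/def2-SVP in the gas phase, and every other level here is a single point on those geometries. Throughout, energies are given in electronic energy at B3LYP-D3(BJ)/def2-SVP in the gas phase, unless something else is named, and a barrier is counted from the separated molecules.

Our reference line on the board is a barrier of 16.7 kcal/mol at B3LYP-D3(BJ)/def2-SVP in the gas phase, in electronic energy, above the separated molecules. We take the other levels one functional after another, and one basis set after another. The next line carries a barrier of 25.5 kcal/mol at B3LYP/def2-SVP//B3LYP-D3(BJ)/def2-SVP in the gas phase, in electronic energy, above the separated molecules. Beneath it we write a barrier of 20.6 kcal/mol at B3LYP-D3(BJ)/def2-TZVP//B3LYP-D3(BJ)/def2-SVP in the gas phase, in electronic energy, above the separated molecules. The third single point gives a barrier of 19.5 kcal/mol at ωB97X-D/def2-SVP//B3LYP-D3(BJ)/def2-SVP in the gas phase, in electronic energy, above the separated molecules. Then comes a barrier of 16.3 kcal/mol at M06-2X/6-31G(d)//B3LYP-D3(BJ)/def2-SVP in the gas phase, in electronic energy, above the separated molecules. The closing line of this column carries a barrier of 17.7 kcal/mol at M06-2X/6-311+G(d,p)//B3LYP-D3(BJ)/def2-SVP in the gas phase, in electronic energy, above the separated molecules.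

Now we turn to the product side and start a second column. Its reference line is a reaction energy of -15.4 kcal/mol at B3LYP-D3(BJ)/def2-SVP in the gas phase, in electronic energy, between the separate, relaxed molecules of the two sides. Under it stands a reaction energy of -7.5 kcal/mol at B3LYP/def2-SVP//B3LYP-D3(BJ)/def2-SVP in the gas phase, in electronic energy, between the separate, relaxed molecules of the two sides. We add a reaction energy of -10.4 kcal/mol at B3LYP-D3(BJ)/def2-TZVP//B3LYP-D3(BJ)/def2-SVP in the gas phase, in electronic energy, between the separate, relaxed molecules of the two sides. The next entry is a reaction energy of -20.5 kcal/mol at ωB97X-D/def2-SVP//B3LYP-D3(BJ)/def2-SVP in the gas phase, in electronic energy, between the separate, relaxed molecules of the two sides. Then we note a reaction energy of -22.2 kcal/mol at M06-2X/6-31G(d)//B3LYP-D3(BJ)/def2-SVP in the gas phase, in electronic energy, between the separate, relaxed molecules of the two sides. This column closes with a reaction energy of -19.6 kcal/mol at M06-2X/6-311+G(d,p)//B3LYP-D3(BJ)/def2-SVP in the gas phase, in electronic energy, between the separate, relaxed molecules of the two sides.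

Back to the saddle point, and to the differences from the geometry's own level, taken in the same order. Starting with the dispersion term, at B3LYP-D3(BJ)/def2-SVP, in electronic energy, the D3(BJ) dispersion term lowers the barrier, counted from the separated molecules, by 8.8 kcal/mol. Next on our list, from B3LYP-D3(BJ)/def2-SVP to B3LYP-D3(BJ)/def2-TZVP//B3LYP-D3(BJ)/def2-SVP the barrier, counted from the separated molecules, rises by 3.9 kcal/mol; both barriers are in electronic energy in the gas phase. For the third single point, from B3LYP-D3(BJ)/def2-SVP to ωB97X-D/def2-SVP//B3LYP-D3(BJ)/def2-SVP the barrier, counted from the separated molecules, rises by 2.8 kcal/mol; both barriers are in electronic energy in the gas phase. Then, from B3LYP-D3(BJ)/def2-SVP to M06-2X/6-31G(d)//B3LYP-D3(BJ)/def2-SVP the barrier, counted from the separated molecules, moves by 0.4 kcal/mol, which counts as about the same; both barriers are in electronic energy in the gas phase. And for the closing line, from B3LYP-D3(BJ)/def2-SVP to M06-2X/6-311+G(d,p)//B3LYP-D3(BJ)/def2-SVP the barrier, counted from the separated molecules, moves by 1.0 kcal/mol, which counts as about the same; both barriers are in electronic energy in the gas phase.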